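`C[C:2](O)=[O:8].O=[C:9](O)[OH:1]`

Let us draw the ring on the board: four atoms, C2, O8, C9 and O1, and at the saddle point these reacting atoms close into that ring. The two molecules that come in are `C[C:2](O)=[O:8]` and `O=[C:9](O)[OH:1]`. C2 is the carbonyl carbon of the acid that carries the methyl group, and O8 is its carbonyl oxygen. C9 is the central carbon of the other molecule, and O1 is one of its hydroxyl oxygens.

Now we read the bonds around the ring. C2-O1 forms, which puts a hydroxyl group on C2. C9-O8 forms, which ties the old carbonyl oxygen to the other carbon. C9-O1 breaks. C2-O8 drops to a single bond. What we end up with is `C[C:2](O)([O:8][C:9](=O)O)[OH:1]`, in which C2 bears the methyl group, two hydroxyl groups and the oxygen bridge O8 to C9.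

How high is the climb to such a ring of four atoms? And how much does the answer move when we keep our structures and change only the level? We fix our convention before any energy goes on the board: barriers are counted from the separated molecules; unless something else is named they are given in electronic energy, in the gas phase, at B3LYP-D3(BJ)/def2-SVP.

We start at the level where the structures were found, and there the calculation gives a barrier of 50.2 kcal/mol in electronic energy above the separated molecules at B3LYP-D3(BJ)/def2-SVP in the gas phase. Then we take the two other functionals in turn. For the one, the calculation gives a barrier of 53.3 kcal/mol in electronic energy above the separated molecules at M06-2X/def2-TZVP//B3LYP-D3(BJ)/def2-SVP in the gas phase. Written as a shift, going from B3LYP-D3(BJ)/def2-SVP to M06-2X/def2-TZVP//B3LYP-D3(BJ)/def2-SVP, in electronic energy in the gas phase, raises the barrier, counted from the separated molecules, by 3.1 kcal/mol. For the other, the calculation gives a barrier of 51.8 kcal/mol in electronic energy above the separated molecules at ωB97M-V/def2-TZVP//B3LYP-D3(BJ)/def2-SVP in the gas phase. As a shift again, going from B3LYP-D3(BJ)/def2-SVP to ωB97M-V/def2-TZVP//B3LYP-D3(BJ)/def2-SVP, in electronic energy in the gas phase, raises the barrier, counted from the separated molecules, by 1.6 kcal/mol.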